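`[CoH:4]<-1(<-[C-:3]#[O+])(<-[C-]#[O+])(<-[CH2:1]=[CH:6]1CSc1oc(-c2cccc(c2)N=C=S)nn1)<-[P:2](C)(C)C`

A: The side chain is the same on both sides: a phenyl ring bearing an isothiocyanate group, joined to an oxadiazole ring, then a sulfur atom and a methylene group that ends on C6. Here is the step: `[CoH:4]<-1(<-[C-:3]#[O+])(<-[C-]#[O+])(<-[CH2:1]=[CH:6]1CSc1oc(-c2cccc(c2)N=C=S)nn1)<-[P:2](C)(C)C>>[Co:4](<-[C-:3]#[O+])(<-[C-]#[O+])(<-[P:2](C)(C)C)[CH2:1][CH2:6]CSc1oc(-c2cc(N=C=S)ccc2)nn1`.

B: What is the change?

A: What happens here is a hydride shift from cobalt to the inner carbon of a bound alkene. In the starting drawing, C1 and C6 hold on to Co4 side-on as an alkene, and in the final drawing Co4 is bonded to C1 alone among the pair.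

B: Which bonds are involved?

A: C6-H4 forms while Co4-H4 and Co4-C6 turn into an agostic contact.

B: What sits on the metal?

A: At the start Co4 holds trimethylphosphine and two carbon monoxide ligands. At the start P2 stands beside H4 on Co4.

B: How does the alkene lie at the start?

A: At the start the alkene lies across the line from Co4 to H4, so its turn is part of the climb.

B: Does Co4 keep any hold on H4 at the end?

A: It is not drawn, but at the end H4 and C6 are still held by Co4, an agostic contact.

B: Which spin state applies?

A: The complex was taken as a singlet throughout.

B: And the figures?

A: The origin of both geometries and energies is OrbMol v2, a neural network potential; OrbMol v2 was fitted to ωB97M-V/def2-TZVPD, and a small network trained at this level on similar steps corrected both geometries and energies.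

B: Take the shape at the three points. How does the new bond develop?

A: C6-H4 is 1.76 Å at the top of the barrier and 1.18 Å in the final form.

B: And the bonds at cobalt?

A: Co4-H4 is 1.47 Å in the starting form, 1.48 Å at the top of the barrier and 1.70 Å in the final form. Co4-C6 moves from 2.04 Å in the starting form to 2.08 Å at the top of the barrier and to 2.18 Å in the final form.

B: What about the alkene carbons?

A: C6-C1 is 1.41 Å in the starting form, 1.41 Å at the top of the barrier and 1.50 Å in the final form. Co4-C1 moves from 2.03 Å at the top of the barrier to 1.95 Å in the final form.

B: And Co4-C3?

A: Co4-C3 passes from 1.80 Å through 1.77 Å at the top of the barrier to 1.76 Å.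

B: What is the angle at cobalt between C1 and H4?

A: The angle C1-Co4-H4 is 90° at the top of the barrier.

B: Then the energies?

A: Gas-phase electronic energy is meant, counted from the starting form. The step needs a climb of 12.0 kcal/mol to the saddle point. The path began from a single initial conformer.

B: Where does the step end?

A: The second minimum sits 2.2 kcal/mol above the first. That leaves 9.8 kcal/mol for the reverse step.

B: What remains open?

A: Electronic energies contain no zero-point energy, and a hydrogen moves in this step. Forms with the ligands rearranged were not computed. Which carbon ends on cobalt was set by the drawing and not found by the calculation.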